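The forecaster thought first of the price that the benzene ring would pay in this step. The step is drawn as `[CH2:10]=[CH:8][C:9](C)([O:4][c:5]1[cH:2][c:3](ccc1CCC)Nc1c2c(c(C(=O)OC)cn2ncn1)C)C>>C[C:9](=[CH:8][CH2:10][C@@H:2]1[C:3](Nc2ncnn3c2c(c(C(=O)OC)c3)C)=CC=C([C:5]1=[O:4])CCC)C`. As drawn, the step is the Claisen rearrangement of an allyl aryl ether.

In the reactant, O4 links ring carbon C5 to C9, and C9 bears two methyl groups and a vinyl group made up of C8 and C10. Ring carbon C2 lies between C5 and C3. C3 carries the nitrogen that joins the ring to the fused heterocycle, which bears a methyl group and the ester group. The ring carbon on the other side of C5 carries the propyl group. As drawn, C9-O4 breaks and a new bond C10-C2 forms. In the product, C5 carries O4 as a carbonyl oxygen, C2 is a saturated ring carbon bearing the new chain, C10-C8 has become a single bond, and a double bond joins C8 to C9.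

The forecaster reasoned that giving up the benzene ring would be the main cost of the barrier. It reasoned that two features should lower that barrier. The two methyl groups on C9 were thought to weaken the carbon-oxygen bond and to stabilise the partial positive charge developing there at the saddle point. The amino substituent on C3 was thought to donate electron density onto C2 and to make that carbon more nucleophilic toward C10. The forecaster expected C9-O4 to be strongly stretched at the transition state because the tertiary carbon should support charge separation. The forecaster reasoned that the forming C10-C2 bond should stay long because the ring should resist its loss of benzene character.

The neural network potential OrbMol v2 provided both geometries and energies. The zero is the starting minimum, with gas-phase electronic energy.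

For the height of the step, the computation gives a barrier of 33.8 kcal/mol. The blind forecast of 29.0 kcal/mol for the barrier turned out 4.8 kcal/mol too low. Between the two sides of the step stands a reaction energy of 6.9 kcal/mol, from one end of the path to the other. The path was followed from one starting conformer.

Now the structure at the saddle point. Bond orders are Wiberg's, taken from GFN2-xTB. Inside the ring, the optimised structure has C5-C2 with a bond order of 1.19 at the transition state and C2-C3 with a bond order of 1.24. At the oxygen it has O4-C5 with a bond order of 1.45. Within the chain of C9, C8 and C10, it has C8-C9 with a bond order of 1.40 and C10-C8 with a bond order of 1.49. The two bonds drawn as forming and breaking appear with C10-C2 with a bond order of 0.34 and C9-O4 with a bond order of 0.26.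

The distances come next. For the bond to O4, the computed geometries give C9-O4 at 1.45 Å at the reactant end of the path and a C9-O4 distance of 2.14 Å at the saddle. The forecast of 2.40 Å for C9-O4 came out 0.26 Å too long. For the new bond, the product has C10-C2 of length 1.57 Å at the product end, and the saddle point has C10-C2 measuring 2.18 Å at the saddle. The forecast of 2.50 Å for C10-C2 lay 0.32 Å too long. The potential was fitted to ωB97M-V with def2-TZVPD. The energy of the saddle point was lowered by three tenths of a kcal/mol, to match DFT on like steps.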